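In `C#CCC[NH:6][CH:7]=O>>[H][H].C#CCC[N:6]=[C:7]=O`, C7-H7 breaks. N6-H6 breaks as well. H7-H6 forms. A class means here the same pattern of bonds that form, break or change their order, between the same elements; its members are steps of two public data sets, computed anew.

The starting material, `C#CCC[NH:6][CH:7]=O`, is a formamide: a formyl group on a nitrogen that also carries a four-carbon chain ending in a terminal alkyne. Two methylene groups link that nitrogen to the alkyne. N6 bears H6, C7 and a methylene group of the chain. C7 bears H7, N6 and a doubly bonded oxygen. H7 and H6 therefore stand on neighbouring atoms, and C7 and N6 are joined directly. The left side of the reaction holds this one molecule and nothing else: no base, no metal, no second reagent. It has seven hydrogens, and every species on both sides is neutral as drawn, with no formal charge.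

One product, `[H][H]`, is dihydrogen, and it carries away H7 and H6. The other product, `C#CCC[N:6]=[C:7]=O`, is an isocyanate with the five hydrogens that remain, all of them on the chain. C7-N6 rises to a double bond. N6 now bears the chain and C7, and C7 bears N6 and the oxygen, with no hydrogen on either atom. The carbon-oxygen double bond, the two methylene groups and the alkyne are drawn alike on both sides of the reaction. At the saddle point H7, C7, N6 and H6 are the reacting atoms, and they form a ring of four atoms.

Both barriers are electronic energies in the gas phase, counted from the minimum at the reactant end of the path, on geometries from B3LYP-D3(BJ)/def2-SVP. 87.8 kcal/mol at M06-2X/def2-TZVP, 86.2 kcal/mol at ωB97M-V/def2-TZVP: this step's barrier moves by -1.6 kcal/mol between the two. Eight of ten of the 52 steps of its class computed alike show a move between -1.6 kcal/mol and -0.6 kcal/mol, with a median of -1.1 kcal/mol: this step lies at the lower edge of that span. In eight of ten or more of these steps the class's median, added to the barrier at M06-2X/def2-TZVP, gave the barrier at ωB97M-V/def2-TZVP to within 0.5 kcal/mol: on a next step of the class computed alike allow for that much. This step's own sum, 86.7 kcal/mol, misses its barrier at ωB97M-V/def2-TZVP by 0.5 kcal/mol: within the allowance; without the median added the miss is 1.6 kcal/mol; this step is one of the 52 steps counted.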